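Take the structures as drawn: `CCOC(=O)[C:9]#[N+:7][S-:1].CC(C)(C)[C:2]#[CH:5]>>CCOC(=O)[c:9]1[n:7][s:1][cH:5][c:2]1C(C)(C)C`. On the left stands a chain of three atoms, C9, N7 and S1. Sulfur S1 at its end carries the formal negative charge, nitrogen N7 carries the formal positive charge, and C9, triple-bonded to N7, carries the ester group. In the alkyne, C5 is the terminal carbon and bears a hydrogen, while C2 bears the tert-butyl group. The drawn product tells which bonds are new: C9-C2 forms and S1-C5 forms. The ester group and the tert-butyl group thus stand on neighbouring carbons of a five-membered ring, and the hydrogen stands on the carbon bound to sulfur.

As drawn, from left to right, this step is a 1,3-dipolar cycloaddition of a nitrile sulfide to an alkyne.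

What has to be known next? How high does the saddle point of this step lie, how much energy separates the two sides, and what does each number become at other levels of theory? The saddle point and the minima on both sides were optimised at B3LYP-D3(BJ)/def2-SVP, and every other level here is a single point on those geometries. Barriers are counted from the separated molecules; unless something else is named they are given in electronic energy, in the gas phase, at B3LYP-D3(BJ)/def2-SVP. For the saddle point the calculation finds a barrier in electronic energy above the separated molecules at B3LYP-D3(BJ)/def2-SVP in the gas phase that comes to 8.5 kcal/mol. Between the two sides of the step stands a reaction energy of -82.4 kcal/mol in electronic energy between the separate, relaxed molecules of the two sides at B3LYP-D3(BJ)/def2-SVP in the gas phase.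

Now keep the basis set and exchange the functional: what becomes of these two numbers? On those geometries the saddle point shows a barrier in electronic energy above the separated molecules at PBE0-D3(BJ)/def2-SVP//B3LYP-D3(BJ)/def2-SVP in the gas phase that comes to 8.1 kcal/mol. Set against B3LYP-D3(BJ)/def2-SVP, PBE0-D3(BJ)/def2-SVP//B3LYP-D3(BJ)/def2-SVP moves the barrier, counted from the separated molecules, by 0.3 kcal/mol, which counts as about the same, both in electronic energy in the gas phase. For the two sides the same geometries give a reaction energy of -93.3 kcal/mol in electronic energy between the separate, relaxed molecules of the two sides at PBE0-D3(BJ)/def2-SVP//B3LYP-D3(BJ)/def2-SVP in the gas phase.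

A further functional on the same basis set: how high is the saddle point there? The answer is a barrier in electronic energy above the separated molecules at ωB97X-D/def2-SVP//B3LYP-D3(BJ)/def2-SVP in the gas phase that comes to 11.5 kcal/mol. Set against B3LYP-D3(BJ)/def2-SVP, ωB97X-D/def2-SVP//B3LYP-D3(BJ)/def2-SVP raises the barrier, counted from the separated molecules, by 3.1 kcal/mol, both in electronic energy in the gas phase. The two sides stand at a reaction energy of -89.7 kcal/mol in electronic energy between the separate, relaxed molecules of the two sides at ωB97X-D/def2-SVP//B3LYP-D3(BJ)/def2-SVP in the gas phase.

One question is left: what happens when this functional stays and the basis set is exchanged? The calculation then has a barrier in electronic energy above the separated molecules at ωB97X-D/6-311+G(d,p)//B3LYP-D3(BJ)/def2-SVP in the gas phase that comes to 13.6 kcal/mol. Set against B3LYP-D3(BJ)/def2-SVP, ωB97X-D/6-311+G(d,p)//B3LYP-D3(BJ)/def2-SVP raises the barrier, counted from the separated molecules, by 5.2 kcal/mol, both in electronic energy in the gas phase. For the two sides there is a reaction energy of -84.8 kcal/mol in electronic energy between the separate, relaxed molecules of the two sides at ωB97X-D/6-311+G(d,p)//B3LYP-D3(BJ)/def2-SVP in the gas phase.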